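`F[C:6]F.CC(C)(C)[CH:2]=[C:3](C)C`

The bonds to be made are C6-C3 and C6-C2, and both start from the same carbon in the reaction `F[C:6]F.CC(C)(C)[CH:2]=[C:3](C)C>>CC(C)(C)[C@H:2]1[C:6](F)(F)[C:3]1(C)C`. As drawn, from left to right, this step is an addition of a singlet carbene to an alkene (cyclopropanation). The carbene partner is difluorocarbene, `F[C:6]F`: C6 is bonded to two fluorine atoms and to nothing else, and the molecule carries no formal charge. The alkene partner, `C[C:3](C)=[CH:2]C(C)(C)C`, is an open-chain hydrocarbon with one carbon-carbon double bond, C3-C2. Its two alkene carbons carry different groups: C2 bears one hydrogen and a tert-butyl group, while C3 bears two methyl groups and no hydrogen. On the product side, C3-C2 drops to a single bond. The product, `CC(C)(C)[C@@H:2]1[C:3](C)(C)[C:6]1(F)F`, is one molecule, a cyclopropane, with a ring of three carbon atoms. C6 now has four single bonds, two to fluorine and two to carbon. C3 has four carbon neighbours. C2 has four different neighbours, namely a hydrogen, the tert-butyl group, C3 and C6, and the product is drawn with this stereocentre in one defined configuration. The geometries come from B3LYP-D3(BJ)/def2-SVP and stay the same at both levels; the comparison is of electronic energies in the gas phase; a reaction energy is the difference between the separate, relaxed molecules of the two sides. From B3LYP/def2-SVP to B3LYP-D3(BJ)/def2-SVP this step's reaction energy goes from -52.2 kcal/mol to -56.4 kcal/mol; that is a shift of -4.2 kcal/mol. In this class, with 153 steps counted, the shift has its median at -4.2 kcal/mol; -7.0 kcal/mol to -3.4 kcal/mol holds eight of ten; this step is among those counted and lies inside that span. Given a further step of the class, the reaction energy at B3LYP-D3(BJ)/def2-SVP is estimated as the one at B3LYP/def2-SVP less 4.2 kcal/mol, allowing 2.8 kcal/mol, that span's farthest reach from its median; it is the shift's spread that the margin measures: how near either level comes to the true value is another matter; in this class the margin exceeds half of the median shift (2.8 kcal/mol against 4.2 kcal/mol): eight of ten counted steps shift the same way, by anything from -7.0 kcal/mol to -3.4 kcal/mol, so the rule gives the direction rather than the size. On this step -52.2 kcal/mol less 4.2 kcal/mol gives -56.4 kcal/mol, which is the value computed at B3LYP-D3(BJ)/def2-SVP to the tenth; the rule aside, 4.2 kcal/mol separates the value at B3LYP/def2-SVP from the value at B3LYP-D3(BJ)/def2-SVP.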